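Student: The nitrile oxide can add to either ring double bond of the fluoroquinone, in either sense; which bonds does each of the four additions make, and how high is each barrier?

Start with what the drawings show. The dipole `C[C:2]#[N+:10][O-:7]` is a chain of three reacting atoms: C2, which carries a methyl group, then N10, then O7 with the formal negative charge. The quinone, labelled `O=C1C=C(F)C(=O)[CH:9]=[CH:5]1` for one double bond and `O=C1C=CC(=O)[CH:3]=[C:8]1F` for the other, is a six-membered ring with two carbonyl groups. C5 and C9 each bear a hydrogen. C9 sits next to the carbonyl group whose other neighbour is the fluorine-bearing carbon; C5 sits next to the other carbonyl group. On the second double bond C8 bears the fluorine and C3 a hydrogen.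

Now the fork. On path 1 C2-C5 and O7-C9 form, giving `C[C:2]1=[N:10][O:7][C@H:9]2C(=O)C(F)=CC(=O)[C@@H:5]12`. On path 2 C2-C9 and O7-C5 form, giving `C[C:2]1=[N:10][O:7][C@@H:5]2C(=O)C=C(F)C(=O)[C@H:9]12`. On path 3 C2-C8 and O7-C3 form, giving `C[C:2]1=[N:10][O:7][C@H:3]2C(=O)C=CC(=O)[C@@:8]12F`. On path 4 C2-C3 and O7-C8 form, giving `CC1=NO[C@]2(F)C(=O)C=CC(=O)[C@H]12`. Each time the reacting atoms make a ring of five atoms at the transition state, the C2-N10 triple bond drops to a double bond, and the quinone double bond involved drops to a single bond.

What would one expect from the structures alone? The forecaster reasoned that the fluorine on C8 would get in the way of the dipole and would also feed electron density into its double bond. It therefore expected paths 1 and 2 to have smaller barriers than paths 3 and 4. On the bond that carries only hydrogens, the forecaster thought that the fluorine should make the carbonyl group beside C9 the stronger acceptor, so that C9 should attract the carbon end of the dipole; path 2 should then lie slightly below path 1. On the fluorinated bond, the forecaster argued that path 4 should profit from a carbon carrying both fluorine and oxygen, while path 3 would have to bring the methyl-bearing end to the substituted carbon and should have the highest barrier.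

A word on conventions: barriers are counted from the separated molecules; unless something else is named they are given in electronic energy, in the gas phase, at ωB97M-V/def2-TZVP//B3LYP-D3(BJ)/def2-SVP. On the ranking, the blind forecast that the barriers would rise in the order path 2, path 1, path 4 and path 3 holds as far as the calculation tells them apart: in rising order of the barrier in electronic energy above the separated molecules at ωB97M-V/def2-TZVP//B3LYP-D3(BJ)/def2-SVP in the gas phase: path 1, 7.6 kcal/mol, and path 2, 7.8 kcal/mol, and path 4, 8.3 kcal/mol, about the same; path 3, 12.1 kcal/mol.

Next the geometries, one saddle point at a time. The optimised structure has 2.13 Å for C2-C5 and 2.24 Å for O7-C9 at the transition state of path 1. Its regioisomer shows 2.16 Å for C2-C9 and 2.20 Å for O7-C5 at the transition state of path 2. On the fluorinated bond one finds 2.09 Å for C2-C8 and 2.20 Å for O7-C3 at the transition state of path 3. The remaining saddle point has 2.14 Å for C2-C3 and 2.25 Å for O7-C8 at the transition state of path 4. As for the position along the way, the transition state is early in all four paths.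

What lies on the product side? The reaction energies come out in rising order of the reaction energy in electronic energy between the separate, relaxed molecules of the two sides at ωB97M-V/def2-TZVP//B3LYP-D3(BJ)/def2-SVP in the gas phase: path 4, -48.9 kcal/mol; path 1, -41.9 kcal/mol, and path 2, -41.5 kcal/mol, about the same; path 3, -38.3 kcal/mol.

Back to your question about the two additions across C5 and C9. In the calculation the barrier in electronic energy above the separated molecules at ωB97M-V/def2-TZVP//B3LYP-D3(BJ)/def2-SVP in the gas phase of path 1 and that of path 2 lie 0.2 kcal/mol apart, which counts as about the same. For the fluorinated bond with carbon going to C8, the barrier in electronic energy above the separated molecules at ωB97M-V/def2-TZVP//B3LYP-D3(BJ)/def2-SVP in the gas phase of path 1 lies 4.5 kcal/mol below that of path 3. Between the two regioisomers on the hydrogen-bearing bond, path 1 and path 2 lie too close to name a winner.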